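What barrier does the step `C[CH:9]1O[C:8]1(C)[NH:5][CH:3]=O>>[H]/[N:5]=[C:8](/C)O[CH:9](C)[CH:3]=O` have, and where does it stand among the steps of its class? As drawn, C8 carries a methyl group, the ring oxygen and N5, and C9 beside it carries a methyl group, a hydrogen and the same oxygen; C8, C9 and that oxygen make up a ring of three atoms, and N5 bears a hydrogen and the formyl carbon C3. In this step, as in every member of its class, a carbon-carbon bond forms, a carbon-carbon bond breaks, a carbon-nitrogen bond breaks and a carbon-nitrogen single bond becomes a double bond; the members are steps that start from one molecule, all from two public data sets and recomputed here. The class takes in which changing bonds share an atom and leaves out all else in a structure; in size the members go up to 10 non-hydrogen atoms. The reactant is an epoxide with a formylamino group on C8. The formyl group changes its place in this step: N5-C3 breaks and C9-C3 forms. C8-C9 breaks as well, and this opens the epoxide. C8-N5 rises to a double bond. At the saddle point the reacting atoms form a ring of four atoms, C3, N5, C8 and C9. The product is an open-chain imidate: N5 is now an imine nitrogen with its hydrogen, C8 is the imine carbon, the oxygen links C8 to C9 as an ether bridge, and C9 bears the formyl group, with C3 as an aldehyde carbon. On geometries from B3LYP-D3(BJ)/def2-SVP throughout: electronic energies in the gas phase, with barriers from the minimum at the reactant end of the path. The barrier of this step: 78.3 kcal/mol at B3LYP/def2-SVP; 77.7 kcal/mol at B3LYP-D3(BJ)/def2-SVP; the move, -0.6 kcal/mol. The class's own record, 162 steps computed alike: a median move of -0.6 kcal/mol, eight of ten from -1.7 kcal/mol to +0.2 kcal/mol: this step lies inside that span. The class's median move, -0.6 kcal/mol, is smaller than the allowance, so it is the allowance that counts; what carries over to a next step computed alike is the barrier at B3LYP/def2-SVP plus the class's median, with an allowance of 1.1 kcal/mol, as an estimate of the barrier at B3LYP-D3(BJ)/def2-SVP: eight of ten or more of the counted steps lay inside. With nothing added this step's barriers at B3LYP/def2-SVP and at B3LYP-D3(BJ)/def2-SVP lie 0.6 kcal/mol apart; once the median is added the distance is 0.0 kcal/mol (the sum: 77.7 kcal/mol): within the allowance. The 162 steps counted include this step.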